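`CS[c:8]1o[cH:7][cH:4][cH:3]1.C1CC1[CH:6]=[O:5]`

Two new bonds have to be made in this step: C7-C6 forms between a ring carbon of `CS[c:8]1[cH:3][cH:4][cH:7]o1` and the carbonyl carbon of `[O:5]=[CH:6]C1CC1`, and C8-O5 forms between the ring carbon that bears the methylthio group and the carbonyl oxygen. No bond is severed outright. As drawn, C7-C4 drops to a single bond, C3-C8 drops to a single bond, C6-O5 drops to a single bond, and C4-C3 rises to a double bond. The labelled equation is `CS[c:8]1o[cH:7][cH:4][cH:3]1.C1CC1[CH:6]=[O:5]>>CS[C@:8]12O[C@H:7]([CH:4]=[CH:3]1)[C@@H:6](C1CC1)[O:5]2`, and the product `CS[C@@:8]12[CH:3]=[CH:4][C@@H:7](O1)[C@@H:6](C1CC1)[O:5]2` is a bicycle in which the former ring oxygen bridges C7 and C8. At the saddle point the reacting atoms form a ring of six atoms, and the arrangement is exo.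

The drawn structures give the connectivity and nothing about the cost. How high is the barrier, and on which side of the equation does the energy balance lie? A further question belongs to any quoted barrier: by how much does the number differ when the level of theory is exchanged while the structures stay as they were optimised? On conventions, what follows is electronic energy at B3LYP-D3(BJ)/def2-SVP in the gas phase wherever nothing else is named, with each barrier counted from the separated molecules.

For the geometry's own level, the calculation yields a barrier in electronic energy above the separated molecules at B3LYP-D3(BJ)/def2-SVP in the gas phase that comes to 22.5 kcal/mol. The balance of the step is a reaction energy in electronic energy between the separate, relaxed molecules of the two sides at B3LYP-D3(BJ)/def2-SVP in the gas phase that comes to 8.2 kcal/mol.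

The remaining levels enter as single points on these optimised structures. The level with the nearest name comes next, and it returns a barrier in electronic energy above the separated molecules at B3LYP/def2-SVP//B3LYP-D3(BJ)/def2-SVP in the gas phase that comes to 30.1 kcal/mol. Set against the starting value, in electronic energy in the gas phase, the change from B3LYP-D3(BJ)/def2-SVP to B3LYP/def2-SVP//B3LYP-D3(BJ)/def2-SVP raises the barrier, counted from the separated molecules, by 7.6 kcal/mol. The corresponding balance is a reaction energy in electronic energy between the separate, relaxed molecules of the two sides at B3LYP/def2-SVP//B3LYP-D3(BJ)/def2-SVP in the gas phase that comes to 15.4 kcal/mol.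

With another basis set, the computed value is a barrier in electronic energy above the separated molecules at B3LYP/6-31G(d)//B3LYP-D3(BJ)/def2-SVP in the gas phase that comes to 29.5 kcal/mol. For this level, in electronic energy in the gas phase, the change from B3LYP-D3(BJ)/def2-SVP to B3LYP/6-31G(d)//B3LYP-D3(BJ)/def2-SVP raises the barrier, counted from the separated molecules, by 7.1 kcal/mol. Beside it stands a reaction energy in electronic energy between the separate, relaxed molecules of the two sides at B3LYP/6-31G(d)//B3LYP-D3(BJ)/def2-SVP in the gas phase that comes to 14.1 kcal/mol.

Two levels of different name remain. One of them has a barrier in electronic energy above the separated molecules at M06-2X/def2-TZVP//B3LYP-D3(BJ)/def2-SVP in the gas phase that comes to 26.3 kcal/mol. In this case, in electronic energy in the gas phase, the change from B3LYP-D3(BJ)/def2-SVP to M06-2X/def2-TZVP//B3LYP-D3(BJ)/def2-SVP raises the barrier, counted from the separated molecules, by 3.8 kcal/mol. Its energy balance is a reaction energy in electronic energy between the separate, relaxed molecules of the two sides at M06-2X/def2-TZVP//B3LYP-D3(BJ)/def2-SVP in the gas phase that comes to 5.8 kcal/mol.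

For the other, the single points lead to a barrier in electronic energy above the separated molecules at ωB97X-D/6-311+G(d,p)//B3LYP-D3(BJ)/def2-SVP in the gas phase that comes to 25.3 kcal/mol. Here, in electronic energy in the gas phase, the change from B3LYP-D3(BJ)/def2-SVP to ωB97X-D/6-311+G(d,p)//B3LYP-D3(BJ)/def2-SVP raises the barrier, counted from the separated molecules, by 2.8 kcal/mol. The accompanying figure is a reaction energy in electronic energy between the separate, relaxed molecules of the two sides at ωB97X-D/6-311+G(d,p)//B3LYP-D3(BJ)/def2-SVP in the gas phase that comes to 6.1 kcal/mol.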